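What happens to the bonds in `C/C(c1cccnc1)=[C:9]1/[CH2:3][C:1](=O)[O:2]1>>CC(c1cccnc1)=[C:9]=[CH2:3].O=[C:1]=[O:2]`, and how far does its barrier depend on the way it is calculated?

The step drawn here, read from left to right, is a loss of carbon dioxide from a 4-alkylidene beta-lactone to an allene.

Start with the bonds: C3-C1 and O2-C9 break, and no pair of atoms that stands apart in the reactant becomes bonded in the products. The reactant holds a four-membered ring, with its atoms in the order C1, O2, C9, C3. C1 is the carbonyl carbon of the ring: it bears an exocyclic oxygen by a double bond and is joined by single bonds to O2 and C3. O2 is the ring oxygen, bonded to C1 and C9. C3 is a methylene carbon between C1 and C9. C9 bears an exocyclic double bond to an alkene carbon, which carries a methyl group and a pyridine ring, attached through the ring carbon one atom removed from the nitrogen. In the products, C3-C9 rises to a double bond, giving C9 two double bonds and making C3 the terminal methylene of the allene. C1-O2 rises to a double bond, and C1 departs as carbon dioxide, bearing its two oxygens.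

The geometries come from B3LYP-D3(BJ)/def2-SVP; the barriers, electronic energies in the gas phase, count from the reactant at its lowest located minimum. From B3LYP/def2-SVP to B3LYP-D3(BJ)/def2-SVP this step's barrier goes from 48.3 kcal/mol to 47.7 kcal/mol: by -0.6 kcal/mol. Among the 60 steps of its class computed alike the median move is -0.8 kcal/mol; between -1.4 kcal/mol and -0.4 kcal/mol lie eight of ten: this step lies inside that span. The rule to carry over to a next step of this class computed alike: barrier at B3LYP/def2-SVP plus the class's median gives the barrier at B3LYP-D3(BJ)/def2-SVP, within 0.6 kcal/mol for eight of ten or more of the steps counted. If nothing is added, this step's barrier at B3LYP/def2-SVP is 0.6 kcal/mol off the one at B3LYP-D3(BJ)/def2-SVP; with the median added the sum reads 47.5 kcal/mol and misses by 0.2 kcal/mol: within the allowance. The 60 steps counted include this step.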